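I start with the groups on the reacting atoms, and I read them off this drawing: `C/[N:5]=[N+:4](\C)[N-:6]C1CC1.C[CH:7]=[CH2:8]>>C[N:5]1[N:4](C)[N:6](C2CC2)[C@H:7](C)[CH2:8]1`. N5 carries a methyl group. N4, the central nitrogen, carries a methyl group and the formal positive charge. N6 carries a cyclopropyl group and the formal negative charge. C7 carries a methyl group. C8 is a methylene end.

The step drawn here, read from left to right, is a 1,3-dipolar cycloaddition of an azimine to an alkene.

Partner A is `C/[N:5]=[N+:4](\C)[N-:6]C1CC1`, which bears N4, N5 and N6, and partner B is `[CH2:8]=[CH:7]C`, which bears C7 and C8.

Two bonds must form: N5-C8 and N6-C7. N5-N4 drops to a single bond, and C8-C7 drops to a single bond. The product ring holds five atoms: N5, N4, N6, C7 and C8.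

Here is what a forecaster expected from the structures alone. The forecaster reasoned that N6 would be the nucleophilic end and N5 the electrophilic end. The forecaster reasoned that C8 would carry the larger share of the highest occupied orbital of partner B. It concluded that the strongest interaction should be between C8 and N5. So N5-C8 was expected to be the further developed bond at the transition state. The forecaster reasoned that N6-C7 would trail, with C7 the more substituted carbon and the cyclopropyl group on N6. The forecaster reasoned that the loss of the dipole's delocalization would be offset by the two new sigma bonds. The forecaster concluded with a figure for the barrier and a length for each forming bond.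

Now I go to the saddle point. The optimised structure has 2.11 Å for N5-C8 and 2.16 Å for N6-C7 at the transition state. The forecast of 2.15 Å for N5-C8 turned out 0.04 Å too long, which counts as a hit. For the other forming bond, the forecast of 2.35 Å for N6-C7 turned out 0.19 Å too long.

I fix the scale before I go on. Bond orders are Wiberg bond orders in the IAO basis, at B3LYP-D3(BJ)/def2-SVP. How far has each bond come? The saddle point carries an N5-C8 bond order of 0.39 at the transition state and an N6-C7 bond order of 0.36. N5-C8 stands at 39% of its change in bond order, and N6-C7 stands at 37% of its change in bond order. I check the bonds of the two partners too, and I find an N5-N4 bond order of 1.29, an N4-N6 bond order of 1.26 and a C8-C7 bond order of 1.51.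

I put one number on the balance: the structure has a synchronicity of 0.97 at the transition state. Now the balance between the two forming bonds: the blind forecast that N5-C8 would be further along than N6-C7 at the transition state does not hold: at the transition state, N5-C8 and N6-C7 are about equally far along. The saddle point is early. The path runs in one stage.

Next I need the height. Unless something else is named, barriers are counted from the complex of the two partners and given in free energy (low modes after Grimme, 1 atm), in the gas phase, at ωB97X-D/def2-TZVP//B3LYP-D3(BJ)/def2-SVP. This step's numbers are for its exo transition state. The calculation gives a barrier of 21.3 kcal/mol at ωB97X-D/def2-TZVP//B3LYP-D3(BJ)/def2-SVP in the gas phase, in free energy (low modes after Grimme, 1 atm), above the complex of the two partners. The blind forecast of 22.0 kcal/mol for the barrier in free energy (low modes after Grimme, 1 atm) above the complex of the two partners at ωB97X-D/def2-TZVP//B3LYP-D3(BJ)/def2-SVP in the gas phase turned out 0.7 kcal/mol too high, which counts as a hit.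

What does it cost, in electronic energy, to bend each partner into shape? The 9.2 kcal/mol of electronic energy to distort partner A, the 8.5 kcal/mol of electronic energy to distort partner B and the electronic interaction energy of -12.6 kcal/mol between them add up to the barrier of 5.1 kcal/mol in electronic energy above the separated molecules at B3LYP-D3(BJ)/def2-SVP in the gas phase.

Which orbital gap is the narrower one? The gap from the HOMO of partner A to the LUMO of partner B at B3LYP-D3(BJ)/def2-SVP, 5.7 eV, is smaller than the gap from the HOMO of partner B to the LUMO of partner A at B3LYP-D3(BJ)/def2-SVP, 6.2 eV.

Where does the step end? I finish with a -25.5 kcal/mol reaction energy at ωB97X-D/def2-TZVP//B3LYP-D3(BJ)/def2-SVP in the gas phase, in free energy (low modes after Grimme, 1 atm), between the minima at the two ends of the path.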